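`C[C:5]#[N+:9][S-:8].C[C:4](C)=[CH:2]c1ncco1>>C[C:5]1=[N:9][S:8][C:4](C)(C)[C@@H:2]1c1ncco1`

`[CH:5]#[N+:9][S-:8].C[C:4](C)=[CH:2]c1ncco1>>C[C:4]1(C)[S:8][N:9]=[CH:5][C@@H:2]1c1ncco1`

Each of the two reactions drawn here, read from left to right, is a 1,3-dipolar cycloaddition of a nitrile sulfide to an alkene.

Both reactions start from one and the same alkene, in which a double bond joins C2 and C4. C4 carries two methyl groups, and C2 carries a hydrogen atom and an oxazole ring. That ring is bonded through the carbon lying between its nitrogen and its oxygen. Both reactions also share the reacting chain of the nitrile sulfide: C5 is triply bonded to N9, and N9 is bonded to S8, with a formal positive charge on N9 and a formal negative charge on S8. In each reaction two bonds form, C5-C2 and S8-C4, and no bond is drawn as breaking. C2-C4 drops to a single bond, and C5-N9 is drawn as a double bond in the product. The one group that is changed sits on C5: the methyl member has a methyl group there, and the hydrogen member has a hydrogen atom. This group therefore stands directly on a reacting atom, the carbon that receives the new bond to C2. Each product is a neutral five-membered ring of three carbons, one nitrogen and one sulfur, with the sulfur bonded to the nitrogen. The ring carries the oxazole, the two methyl groups of the alkene and the group that varies.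

Each structure is the one optimised at B3LYP-D3(BJ)/def2-SVP, whatever the level of its energy; a gap is called only where it is larger than 1.0 kcal/mol; the zero of both barriers is the separated molecules; the barriers are given in electronic energy, in the gas phase.

At B3LYP/def2-SVP the barrier is 16.9 kcal/mol for the methyl member and 15.8 kcal/mol for the hydrogen member; the hydrogen member's is the lower by 1.1 kcal/mol.

The methyl member's barrier stands at 6.2 kcal/mol and the hydrogen member's at 7.1 kcal/mol at B3LYP-D3(BJ)/def2-SVP; at 0.9 kcal/mol apart the two are too close to call.

The change from B3LYP/def2-SVP to B3LYP-D3(BJ)/def2-SVP moves the methyl member's barrier by -10.7 kcal/mol and the hydrogen member's by -8.7 kcal/mol; taken as the hydrogen member's barrier less the methyl member's, the gap is -1.1 kcal/mol at B3LYP/def2-SVP and +0.9 kcal/mol at B3LYP-D3(BJ)/def2-SVP, a move of 2.0 kcal/mol.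

Across 522 counted pairs of 364 reactions in this class, the median size of a barrier's move is 9.3 kcal/mol, that of a gap's move 0.6 kcal/mol; 1.8 kcal/mol or less is the move of eight gaps in ten; 317 of the pairs have a gap that is called at B3LYP/def2-SVP: at B3LYP-D3(BJ)/def2-SVP the order is kept in 227 of these, turned round in 8 and too close to call in 82; this pair is among those counted.

For a further pair of this class, the gap at B3LYP/def2-SVP stands for the gap at B3LYP-D3(BJ)/def2-SVP, give or take 1.8 kcal/mol in eight cases of ten; a single barrier is another matter: its median move, 9.3 kcal/mol, is at least twice the gap's, 0.6 kcal/mol; these numbers are on the change of level alone, not on how true either level is.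

The gap of this pair moves by 2.0 kcal/mol, which lies beyond the 1.8 kcal/mol that covers eight cases of ten; the order of the two is called at B3LYP/def2-SVP and too close to call at B3LYP-D3(BJ)/def2-SVP.

How often such an estimate holds was counted on some computed cases of the class; for further cases it may hold less often.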